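What could the forecaster see? It saw the structures of the two molecules and the bonds that change, and it saw no number of the calculation. The reaction as drawn is `O=c1o[cH:8][cH:5][cH:6][c:3]1Cl.CS[C:1]#[CH:9]>>CS[C:1]1=[CH:9][C@@H:8]2OC(=O)[C@@:3]1(Cl)[CH:6]=[CH:5]2`. The step drawn here, read from left to right, is a Diels-Alder reaction of a 2-pyrone with an alkyne. Partner A is `O=c1o[cH:8][cH:5][cH:6][c:3]1Cl`, which bears C3, C5, C6 and C8, and partner B is `[CH:9]#[C:1]SC`, which bears C1 and C9.

What do the drawings themselves offer? Two bonds form, C3-C1 and C8-C9. The six-membered ring of partner A holds one oxygen. C3 bears the chlorine and stands next to the carbonyl carbon, and C8 stands next to the ring oxygen. C1 bears the methylthio group and C9 bears a hydrogen. In the product, C6-C5 and C1-C9 are double bonds.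

Which new bond should form sooner? The forecaster reasoned that the sulfur lone pair would push electron density onto C9. It reasoned that C1 would be the more electrophilic alkyne carbon. The forecaster reasoned that the lactone carbonyl would make C8 the most electrophilic end of the diene. It expected C3 to be a poorer partner for early bonding. C9 would then reach toward C8 first, and C3-C1 would lag. It expected C8-C9 to be well on the way to a bond at the transition state, and it expected C3-C1 to be still open.

What would the climb cost? The forecaster argued that the ring would give up its delocalization, and it argued that the linear alkyne would have to bend. It judged that both would push the cost upward. It reasoned that the match between the sulfur-bearing alkyne and the carbonyl-bearing ring would pull the cost down. It concluded that the two effects would balance at a single figure for the barrier.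

What would the transition state look like? The forecaster expected one bond part formed and the other barely begun. It expected the bicyclic product geometry to be only partly adopted. It concluded that the transition state would be central.

Now the calculation takes over, starting from the saddle point itself. It locates a structure with a single imaginary frequency of 487i cm-1, and the path has a single stage. Of the stretching of the two forming bonds in the imaginary mode, C8-C9 makes up 86%, and of the stretching of the two forming bonds in the imaginary mode, C3-C1 makes up 14%.

How long are the new bonds at that point? The optimised structure has C8-C9 at 1.97 Å at the transition state, against C8-C9 at 1.52 Å at the product end of the path. The blind forecast of 2.15 Å for C8-C9 at the transition state came out 0.18 Å too long.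

The other new bond comes next. Here the computed structure has C3-C1 at 2.74 Å, against C3-C1 at 1.55 Å at the product end of the path. The blind forecast of 2.45 Å for C3-C1 at the transition state came out 0.29 Å too short.

Charges are IAO charges and bond orders are Wiberg bond orders in the IAO basis, at B3LYP-D3(BJ)/def2-SVP. How far have the new bonds come? The saddle point has a bond order of 0.48 for C8-C9 at the transition state and a bond order of 0.15 for C3-C1. C8-C9 stands at 48% of its change in bond order, and C3-C1 stands at 16% of its change in bond order. The ring of partner A takes part as well, with a bond order of 1.45 for C6-C5, a bond order of 1.41 for C3-C6 and a bond order of 1.29 for C5-C8. In partner B the saddle point has a bond order of 2.34 for C1-C9. On average the two forming bonds stand at 32% of their change in bond order. The blind forecast that the transition state would be central does not hold: the transition state is early.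

What of the frontier orbitals of the two partners? The gap from the HOMO of partner A to the LUMO of partner B at B3LYP-D3(BJ)/def2-SVP, 6.6 eV, is larger than the gap from the HOMO of partner B to the LUMO of partner A at B3LYP-D3(BJ)/def2-SVP, 4.1 eV.

The question of energy comes last, and for it barriers are counted from the separated molecules; unless something else is named they are given in electronic energy, in the gas phase, at ωB97M-V/def2-TZVP//B3LYP-D3(BJ)/def2-SVP. How do the two ends of the step compare? Between them the calculation places a -37.4 kcal/mol reaction energy in electronic energy between the separate, relaxed molecules of the two sides at ωB97M-V/def2-TZVP//B3LYP-D3(BJ)/def2-SVP in the gas phase.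

What does it take to bring the partners into the shape of the saddle point? The electronic distortion energy of partner B at B3LYP-D3(BJ)/def2-SVP in the gas phase, 10.8 kcal/mol, is smaller than that of partner A, 20.5 kcal/mol. The 20.5 kcal/mol of electronic energy to distort partner A, the 10.8 kcal/mol of electronic energy to distort partner B and the electronic interaction energy of -18.0 kcal/mol between them add up to the barrier of 13.3 kcal/mol in electronic energy above the separated molecules at B3LYP-D3(BJ)/def2-SVP in the gas phase.

What does a surrounding medium do to that climb? Going from the gas phase to the SMD (solvation model based on density) continuum model of acetonitrile at B3LYP-D3(BJ)/def2-SVP, in electronic energy, raises the barrier, counted from the separated molecules, by 1.4 kcal/mol. Going from the gas phase to the SMD (solvation model based on density) continuum model of toluene at B3LYP-D3(BJ)/def2-SVP, in electronic energy, moves the barrier, counted from the separated molecules, by 0.6 kcal/mol, which counts as about the same.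

How high is the climb across the methods applied? On the geometries optimised at B3LYP-D3(BJ)/def2-SVP, the saddle point's and those of the minima on both sides, the barrier in electronic energy above the separated molecules in the gas phase comes to 13.3 kcal/mol at B3LYP-D3(BJ)/def2-SVP, 17.7 kcal/mol at M06-2X/6-31G(d), 21.0 kcal/mol at ωB97X-D/6-311+G(d,p), 19.1 kcal/mol at ωB97X-D/def2-SVP and 21.0 kcal/mol at ωB97M-V/def2-TZVP. The blind forecast of 22.0 kcal/mol for the barrier in electronic energy above the separated molecules at ωB97M-V/def2-TZVP//B3LYP-D3(BJ)/def2-SVP in the gas phase came out 1.0 kcal/mol too high, which counts as a hit.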